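`Br[C:8]([CH:3]=[CH2:6])=[CH2:4].C[CH:9]=[O:1]`

Look at the two aldehydes in front of you, and find the carbon that carries the carbonyl oxygen. That carbon is C9, and O1 is its oxygen. In `C[CH:9]=[O:1]` C9 bears a methyl group; in `O=CC1CC1` it bears a cyclopropyl group. Nothing else differs. The other partner in both reactions is the diene `[CH2:6]=[CH:3][C:8](=[CH2:4])Br`, with bromine on C8 and the methylene ends C4 and C6.

What happens to these atoms? Here is the step for the methyl member: `Br[C:8]([CH:3]=[CH2:6])=[CH2:4].C[CH:9]=[O:1]>>C[C@H:9]1[CH2:4][C:8](Br)=[CH:3][CH2:6][O:1]1`. Two bonds form, C4-C9 and C6-O1. C9-O1 drops to a single bond, C8-C3 rises to a double bond, and C4-C8 and C3-C6 drop to single bonds. The product is a ring of six atoms.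

Where, then, does the varied group sit? Directly on a reacting atom: C9 gains a bond to C4 and keeps its bond to O1. That leaves you with two questions. What does exchanging the group do to the barrier? And how do the two transition states compare, bond by bond?

Start with the barrier. Barriers are counted from the separated molecules; unless something else is named they are given in electronic energy, in the gas phase, at ωB97M-V/def2-TZVP//B3LYP-D3(BJ)/def2-SVP. Now set the two aldehydes side by side: going from the cyclopropyl member to the methyl member lowers the barrier in electronic energy above the separated molecules at ωB97M-V/def2-TZVP//B3LYP-D3(BJ)/def2-SVP in the gas phase by 1.9 kcal/mol, from 28.7 kcal/mol to 26.8 kcal/mol.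

Turn to the transition states. In each member the reacting atoms form a ring of six atoms, and the shape is exo. Where does each one stand on the path? The transition state is central in both members.

Which bond do you ask about next? C4-C9, the one that ends on the carbon carrying the group. Then C6-O1, at the far side of the ring, whose oxygen is attached to that same carbon. How far have these two bonds come, what charges sit on C4, C6, C9 and O1, and how evenly do the bonds change? The bond orders are of Wiberg's kind, in the IAO basis and the charges are IAO charges, at B3LYP-D3(BJ)/def2-SVP. Here the calculation finds that the two members are about the same in the mean share of their change in bond order that the two forming bonds have made, the charge on C4, the charge on C6, the charge on C9, the charge on O1 and the synchronicity, all at the transition state.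

And where does the step end? Both products carry bromine on C8, in a ring of six atoms. The reaction energy in electronic energy between the separate, relaxed molecules of the two sides at ωB97M-V/def2-TZVP//B3LYP-D3(BJ)/def2-SVP in the gas phase for the cyclopropyl member, -25.8 kcal/mol, is higher than that for the methyl member, -28.5 kcal/mol.

Return once more to the barriers of the two members: the barrier in electronic energy above the separated molecules at B3LYP-D3(BJ)/def2-SVP in the gas phase for the cyclopropyl member, 23.9 kcal/mol, is higher than that for the methyl member, 21.4 kcal/mol.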